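Look at the structure: `CC(=O)N1CCN(C(=O)c2ccc3n[c:3](C)[c:2]([N:4]([C:6]([CH2:1]Cc4ccccc4)=[O:5])[CH3:7])n3c2)CC1`. Start at the acetyl group at the far end. It sits on a nitrogen of a piperazine ring, and the opposite nitrogen of that ring carries a carbonyl group, which links to the pyridine part of a fused pair of aromatic rings. Those rings share a nitrogen. Walk round the imidazole part: C3 carries a methyl group, and its neighbour C2 carries N4, the atom you came for. What sits on N4? It has three partners: C2 of the ring, the methyl carbon C7, and the carbonyl carbon C6. C6 holds O5 and a chain running through C1 and a further methylene group to a phenyl ring. What happens here is a rotation about the carbon-nitrogen bond of an N-aryl amide. You now have the moving part, C6-N4, with the fused rings and the methyl group on its nitrogen end. The energies and structures were produced by a neural network potential named OrbMol v2. Now walk the turn itself. Which group faces the oxygen at each end? C7 and C2 trade places: C7 is on the side of O5 before the turn, C2 after the turn. How far does the turn carry them? The torsion angle O5-C6-N4-C7 reads 67° at the saddle, against about 0° before the turn and about 175° after the turn. The dihedral angle O5-C6-N4-C2 runs from about -160° through -66° in the transition structure to about 0°. Where do they stand at the top? At the transition state both groups on N4 lean toward O5, one on each face of the carbonyl plane. What does the bond itself do? At the transition state C6-N4 comes to 1.46 Å; it is 1.38 Å before the turn and 1.38 Å after the turn. And N4, what happens to its shape meanwhile? At the saddle point the angle sum at N4 comes to about 340°; it is 357° before the turn and 360° after the turn. How do the fused rings sit against N4? The tilt about C2-N4, counted from flat, goes from about 75° before the turn to about 55° at the saddle point and to about 60° after the turn. What about the chain on the carbonyl side? C6-C1 runs from 1.52 Å through 1.50 Å in the transition state to 1.51 Å. OrbMol v2 stands in for ωB97M-V with def2-TZVPD. Now, what does the turn cost you? The measure is gas-phase electronic energy, from the starting minimum. The second minimum sits 4.1 kcal/mol above the first. Reaching the saddle point takes an 18.9 kcal/mol barrier. The path began from one initial conformer. From the second minimum you face a return barrier of 14.8 kcal/mol. Just one of the two paths over the top was computed.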